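Which bonds change in the rearrangement `N#CC[C:5]([S:6][CH2:3][CH:2]=[CH2:1])=[CH2:8]>>N#CC[C:5](=[S:6])[CH2:8][CH2:1][CH:2]=[CH2:3]`, and what barrier does the calculation give for it?

The bonds to be made and broken are these: C8-C1 forms and S6-C3 breaks. Every other change is a change of bond order along the chain that links those two bonds. In the reactant, S6 is bonded to two carbons, C5 and C3. C5 carries a double bond to the methylene end C8 and also bears a cyanomethyl group. C3 is a methylene carbon bonded to C2, and C2 carries a double bond to the methylene end C1. Read along the chain, the atoms run C8, C5, S6, C3, C2, C1: a run of six atoms with a carbon-carbon double bond at each end. The two ends of this run, C8 and C1, are the atoms that join.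

On the sulfur side, C5-S6 rises to a double bond and C8-C5 drops to a single bond. On the allyl side, C3-C2 rises to a double bond and C2-C1 drops to a single bond.

The product has S6 as the sulfur of a thiocarbonyl group at C5, with no bond left to C3. C5 keeps the cyanomethyl group and is now bonded to C8, a methylene carbon that is bonded to the methylene carbon C1. C1 is bonded to C2, and C2 carries a double bond to the methylene end C3. The three-carbon allyl unit is attached through C3 in the reactant and through C1 in the product, so its two ends have traded roles. The cyano group and the methylene carbon next to it carry no label, and they stay as drawn. No atom bears a formal charge on either side, and neither structure as drawn holds a ring.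

That makes one bond formed, one broken and four changed in order, all in the same step. At the saddle point the reacting atoms form a ring of six atoms, and the shape of that ring is a chair.

Each number in a solvent rests on single points at the gas-phase geometries, in electronic energy at B3LYP-D3(BJ)/def2-SVP, and is set against the gas phase; the barrier is counted from the minimum at the reactant end of the path; up to 0.5 kcal/mol counts as about the same. The calculation gives a barrier of 18.1 kcal/mol in the gas phase. In acetonitrile the conductor-like model lowers the barrier by 0.2 kcal/mol and SMD lowers it by 0.8 kcal/mol: the first counts as about the same as in the gas phase. In toluene the conductor-like model lowers the barrier by 0.2 kcal/mol and SMD lowers it by 0.7 kcal/mol: the first counts as about the same as in the gas phase. Acetonitrile and toluene leave the barrier at the same tenth of a kcal/mol, both in the conductor-like model. By charge is meant the IAO charge. The labelled atoms are the drawn chain C8, C5, S6, C3, C2 and C1, where C8-C1 forms, S6-C3 breaks, C5-S6 and C3-C2 each rise to a double bond, and C8-C5 and C2-C1 each drop to a single bond. At the transition state the labelled atoms bear 0.22 e less charge, signs aside, than at the reactant end of the path. Take the 7,221 steps computed alike whose labelled atoms bear over 0.10 e less charge, signs aside, at the transition state: in every 100 of them acetonitrile in the conductor-like model lowers the barrier in 31, leaves it about the same in 37 and raises it in 32; this step is among the 37 with about the same barrier; in SMD acetonitrile lowers this step's barrier.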